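Read the groups off the drawing of `COc1ccccc1[C@@:7]1(C(F)(F)F)[CH2:1][C:4](=O)[O:9]1>>COc1ccccc1[C:7](C(F)(F)F)=[O:9].O=[C:4]=[CH2:1]`: C7 carries a trifluoromethyl group and an aryl ring with a methoxy group on the ring carbon next to the point of attachment, and C7 is drawn as a stereocentre. The step drawn here, read from left to right, is a [2+2] cycloreversion of a beta-lactone to a ketene and a carbonyl compound. One molecule stands on the left and two stand on the right. The reactant, `COc1ccccc1[C@@:7]1(C(F)(F)F)[CH2:1][C:4](=O)[O:9]1`, has a four-membered lactone ring made up of three carbons and one oxygen. Inside that ring, C7 is bonded to O9 and to C1. C1 is a methylene carbon with two hydrogens, and its other neighbour is C4. C4 is the lactone carbonyl carbon: it carries a doubly bonded oxygen outside the ring and a single bond to the ring oxygen O9. Two bonds break. C1-C7 breaks, which parts the methylene carbon from the carbon that bears the aryl ring. O9-C4 breaks, which parts the ring oxygen from the carbonyl carbon. No bond forms between atoms that were unbonded in the reactant. C7-O9 rises to a double bond. C1-C4 rises to a double bond. One product is the ketone `COc1ccccc1[C:7](=[O:9])C(F)(F)F`, whose carbonyl carbon C7 bears the aryl ring and the trifluoromethyl group and has no stereo mark. The other product is the ketene `[CH2:1]=[C:4]=O`, with C1 as its methylene end and C4 bonded to C1 and to the oxygen it carried as a carbonyl in the lactone.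

Both levels are run on one set of geometries, from B3LYP-D3(BJ)/def2-SVP; reaction energies are differences between the separate, relaxed molecules of the two sides; all energies are electronic energies in the gas phase. This step's reaction energy is 34.2 kcal/mol at B3LYP-D3(BJ)/def2-SVP and 27.1 kcal/mol at B3LYP-D3(BJ)/def2-TZVP; the shift is -7.1 kcal/mol. Among the 167 steps counted for this class, the shift has its median at -5.9 kcal/mol; -7.3 kcal/mol to -5.4 kcal/mol holds eight of ten; this step, one of those counted, lies inside that span. With a further step of this class in hand, the reaction energy at B3LYP-D3(BJ)/def2-TZVP is estimated as the one at B3LYP-D3(BJ)/def2-SVP less 5.9 kcal/mol, give or take 1.4 kcal/mol, as far as that span reaches from the median; the margin tells how well the one level can stand in for the other in this class, not how accurate either is. Worked on this step, 34.2 kcal/mol less 5.9 kcal/mol makes 28.3 kcal/mol; at B3LYP-D3(BJ)/def2-TZVP the calculation gives 27.1 kcal/mol; the difference, 1.2 kcal/mol, is inside the margin. This step's reaction energy is better taken from ωB97M-V/def2-TZVP, which on the same geometries gives +35.4 kcal/mol.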